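Two groups sit right next to the reacting atoms in `COC(=O)[CH:8]=[N+:4]=[N-:9].c1coc([C:1]#[N:2])n1>>COC(=O)[C@@H:8]1[N:4]=[N:9][N:2]=[C:1]1c1ncco1`: a methyl ester on the diazo carbon C8, and an oxazole ring on the nitrile carbon C1. The step drawn here, read from left to right, is a 1,3-dipolar cycloaddition of a diazo compound to a nitrile.

The diazo compound `COC(=O)[CH:8]=[N+:4]=[N-:9]` is methyl diazoacetate. C8 carries one hydrogen, the ester carbonyl carbon and the nitrogen N4. N4 is the middle atom of the diazo unit and bears the formal plus charge, while N9 at its end bears the formal minus charge. The partner `[N:2]#[C:1]c1ncco1` is an oxazole with a cyano group on the ring carbon that lies between the ring oxygen and the ring nitrogen. C1 is the cyano carbon and N2 the cyano nitrogen, and neither carries a charge as drawn.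

Two bonds form: C8-C1 joins the diazo carbon to the cyano carbon, and N9-N2 joins the end nitrogen of the diazo unit to the cyano nitrogen. C8-N4 drops to a single bond. C1-N2 is a triple bond on the left of the arrow and a double bond on the right. N4-N9 is drawn as a double bond on both sides. At the saddle point the reacting atoms form a ring of five atoms, and the ester carbonyl group there is s-trans to the C8-N4 bond.

The product `COC(=O)[C@@H:8]1[N:4]=[N:9][N:2]=[C:1]1c1ncco1` has a new ring of C8, N4, N9, N2 and C1, with no formal charges left. C8 now bears its hydrogen and the ester as a drawn stereocentre, and C1 bears the oxazole ring.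

Both barriers are electronic energies in the gas phase, counted from the separated molecules, on geometries from B3LYP-D3(BJ)/def2-SVP. Between B3LYP-D3(BJ)/def2-SVP and B3LYP-D3(BJ)/def2-TZVP this step's barrier moves by +3.5 kcal/mol: from 17.7 kcal/mol to 21.2 kcal/mol. In its class, 47 steps computed alike, the same change comes to +3.2 kcal/mol in the median and to between +2.3 kcal/mol and +7.0 kcal/mol in eight of ten: this step lies inside that span. What to allow for on a next step of this class computed alike: 3.8 kcal/mol around the barrier at B3LYP-D3(BJ)/def2-SVP with the class's median added, as in eight of ten or more of these steps. For this step the sum is 20.9 kcal/mol and the barrier at B3LYP-D3(BJ)/def2-TZVP 21.2 kcal/mol: 0.3 kcal/mol apart, within the allowance; with nothing added the two barriers lie 3.5 kcal/mol apart; this step is one of the 47 steps counted.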